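How high is the barrier of this step, and what becomes of that number at another level of theory?

In `CC(=O)OC[S:8]C.C[C:1](=[O:9])[O:3][OH:7]>>CC(=O)OC[S@@:8](C)=[O:7].C[C:1]([OH:9])=[O:3]` two bonds have to be made, S8-O7 and H7-O9, and two have to be broken, O7-H7 and O7-O3. Look at what that asks of the atoms. O7 starts on the peracid, bonded to O3 and to H7, and ends on sulfur. S8 keeps its methyl group and its methylene, and the ester group on that methylene is drawn alike on both sides. H7 starts on O7 and ends on O9, the oxygen drawn double to C1 on the left of the arrow. On the right, C1-O9 drops to a single bond and O3-C1 rises to a double bond.

As drawn, from left to right, this step is an oxidation of a sulfide or thiophene at sulfur by a peracid. The barrier is computed for the neutral sulfide and the neutral peracid in the gas phase, so it gives no rate, and this step alone does not show how a sulfide compares with its sulfoxide.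

Your question can now be put precisely. How high does the saddle point stand above the two separated molecules? What does each of the other levels give for it, and what for the energy of the whole step? The saddle point and the minima on both sides were optimised at B3LYP-D3(BJ)/def2-SVP. Every other level named below is a single point on those geometries: the structures stay put and the energy alone is worked out anew.

For the energies that now come in, the level is B3LYP-D3(BJ)/def2-SVP in the gas phase, the energies are given in electronic energy and a barrier is counted from the separated molecules, unless something else is named. The climb from the two molecules to the saddle point comes out as a barrier of 2.5 kcal/mol at B3LYP-D3(BJ)/def2-SVP in the gas phase, in electronic energy, above the separated molecules.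

Now keep the atoms where they are and change the level. Two of the single points share a functional and differ in basis set; the third differs from them in both. The first of the pair gives a barrier of 9.3 kcal/mol at B3LYP/6-31G(d)//B3LYP-D3(BJ)/def2-SVP in the gas phase, in electronic energy, above the separated molecules. The second of the pair gives a barrier of 8.4 kcal/mol at B3LYP/def2-SVP//B3LYP-D3(BJ)/def2-SVP in the gas phase, in electronic energy, above the separated molecules. The third single point brings a barrier of 15.3 kcal/mol at ωB97M-V/def2-TZVP//B3LYP-D3(BJ)/def2-SVP in the gas phase, in electronic energy, above the separated molecules.

What about the other end of the path, the products against the reactants? The step as a whole comes with a -28.9 kcal/mol reaction energy at B3LYP-D3(BJ)/def2-SVP in the gas phase, in electronic energy, between the separate, relaxed molecules of the two sides. The first of the pair carries a -26.4 kcal/mol reaction energy at B3LYP/6-31G(d)//B3LYP-D3(BJ)/def2-SVP in the gas phase, in electronic energy, between the separate, relaxed molecules of the two sides. Its partner carries a -26.8 kcal/mol reaction energy at B3LYP/def2-SVP//B3LYP-D3(BJ)/def2-SVP in the gas phase, in electronic energy, between the separate, relaxed molecules of the two sides. The third single point has a -40.1 kcal/mol reaction energy at ωB97M-V/def2-TZVP//B3LYP-D3(BJ)/def2-SVP in the gas phase, in electronic energy, between the separate, relaxed molecules of the two sides.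

How far does each single point stand from the level of the geometry, barrier by barrier, in the same order? In electronic energy in the gas phase, the change from B3LYP-D3(BJ)/def2-SVP to B3LYP/6-31G(d)//B3LYP-D3(BJ)/def2-SVP raises the barrier, counted from the separated molecules, by 6.8 kcal/mol. For the other member of the pair, in electronic energy in the gas phase, the change from B3LYP-D3(BJ)/def2-SVP to B3LYP/def2-SVP//B3LYP-D3(BJ)/def2-SVP raises the barrier, counted from the separated molecules, by 5.9 kcal/mol. Last comes the third single point: in electronic energy in the gas phase, the change from B3LYP-D3(BJ)/def2-SVP to ωB97M-V/def2-TZVP//B3LYP-D3(BJ)/def2-SVP raises the barrier, counted from the separated molecules, by 12.8 kcal/mol.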